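`C[C:8](C)=[N+:9]=[N-:4].C/[CH:5]=[CH:1]/CO`

Bonds to make: C8-C1 forms and N4-C5 forms. No bond breaks outright. I check that against the drawings before I go on.

The first molecule is `C[C:8](C)=[N+:9]=[N-:4]`. C8 carries two methyl groups and is drawn with a double bond to N9. N9 bears the formal positive charge and N4, at the end of the chain, the formal negative one. The second molecule is `C/[CH:5]=[CH:1]/CO`. C5 carries a methyl group, C1 carries the hydroxymethyl group, and a double bond joins them.

Now the product, `C[C:8]1(C)[N:9]=[N:4][C@@H:5](C)[C@@H:1]1CO`. I walk around its ring: C8, N9, N4, C5, C1, and back to C8. Five atoms, as drawn. C8-N9 drops to a single bond. C1-C5 drops to a single bond. C8 keeps both methyl groups and ends up next to the carbon with the hydroxymethyl group. N4 ends up next to the carbon with the methyl group. Both formal charges are gone.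

At the saddle point the reacting atoms form a ring of five atoms. That saddle point and the minima on both sides were optimised at B3LYP-D3(BJ)/def2-SVP. Every other level is a single point on those structures.

What is open? How high is the barrier at the level of the geometries? How does the number differ once I go to each of the other three levels? I settle the convention before any energy: unless something else is named, an energy here is an electronic energy at B3LYP-D3(BJ)/def2-SVP in the gas phase, and a barrier is counted from the separated molecules.

Shifts before totals. I take the levels by name, one after another. Start with the change of level that comes with the split-valence basis: going from B3LYP-D3(BJ)/def2-SVP to M06-2X/6-31G(d)//B3LYP-D3(BJ)/def2-SVP, in electronic energy in the gas phase, raises the barrier, counted from the separated molecules, by 1.5 kcal/mol. Noted. Next, the triple-zeta partner of that level: going from B3LYP-D3(BJ)/def2-SVP to M06-2X/def2-TZVP//B3LYP-D3(BJ)/def2-SVP, in electronic energy in the gas phase, raises the barrier, counted from the separated molecules, by 5.1 kcal/mol. Noted as well. Then the remaining level: going from B3LYP-D3(BJ)/def2-SVP to ωB97X-D/def2-TZVP//B3LYP-D3(BJ)/def2-SVP, in electronic energy in the gas phase, raises the barrier, counted from the separated molecules, by 6.1 kcal/mol.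

Now the barriers themselves, in the same order. The starting value is a barrier of 10.5 kcal/mol in electronic energy above the separated molecules at B3LYP-D3(BJ)/def2-SVP in the gas phase. The first single point yields a barrier of 12.0 kcal/mol in electronic energy above the separated molecules at M06-2X/6-31G(d)//B3LYP-D3(BJ)/def2-SVP in the gas phase. For the second I write down a barrier of 15.7 kcal/mol in electronic energy above the separated molecules at M06-2X/def2-TZVP//B3LYP-D3(BJ)/def2-SVP in the gas phase. The third comes out as a barrier of 16.6 kcal/mol in electronic energy above the separated molecules at ωB97X-D/def2-TZVP//B3LYP-D3(BJ)/def2-SVP in the gas phase.

The other side of the step remains. Where does the ring product lie relative to the two separate molecules? At the level of the geometries the calculation finds a reaction energy in electronic energy between the separate, relaxed molecules of the two sides at B3LYP-D3(BJ)/def2-SVP in the gas phase that comes to -36.5 kcal/mol. The next level has a reaction energy in electronic energy between the separate, relaxed molecules of the two sides at M06-2X/6-31G(d)//B3LYP-D3(BJ)/def2-SVP in the gas phase that comes to -46.0 kcal/mol. After it stands a reaction energy in electronic energy between the separate, relaxed molecules of the two sides at M06-2X/def2-TZVP//B3LYP-D3(BJ)/def2-SVP in the gas phase that comes to -39.5 kcal/mol. The list closes with a reaction energy in electronic energy between the separate, relaxed molecules of the two sides at ωB97X-D/def2-TZVP//B3LYP-D3(BJ)/def2-SVP in the gas phase that comes to -40.5 kcal/mol.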